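`CS[C:1]([O:3][CH2:8][C:6](C(F)(F)F)=[CH2:9])=[S:4]>>CS[C:1](=[O:3])[S:4][CH2:9][C:6](C(F)(F)F)=[CH2:8]`

`COC[C:6](=[CH2:9])[CH2:8][O:3][C:1](SC)=[S:4]>>COC[C:6]([CH2:9][S:4][C:1](SC)=[O:3])=[CH2:8]`

Each of the two reactions drawn here, read from left to right, is a [3,3] rearrangement of an O-allylic thiono compound to the S-allylic thiolo compound, drawn as one step.

The single change between the two structures is the group on C6: a trifluoromethyl group in the trifluoromethyl member, a methoxymethyl group in the methoxymethyl member. The rest of the two drawings is identical. In each reactant, C1 is a thiocarbonyl carbon, double-bonded to S4 and singly bonded to O3 and to a methylsulfanyl group. O3 carries the allylic chain C8-C6-C9, in which C8 is a methylene carbon and C9 the terminal methylene of the carbon-carbon double bond.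

In both members, S4-C9 forms and O3-C8 breaks. C1-O3 rises to a double bond and S4-C1 drops to a single bond; in the chain, C6-C9 drops to a single bond and C8-C6 rises to a double bond. The reacting atoms C1, O3, C8, C6, C9 and S4 form a ring of six atoms at the transition state. The varied group stands outside that ring, attached to its atom C6. C6 itself neither gains nor loses a bond partner; it is bonded directly to C8, which loses O3, and to C9, which gains S4. Each product is the S-allylic thiolo compound, in which C1 is a carbonyl carbon bearing O3, S4 and the methylsulfanyl group, S4 is bonded to C9, and C8 is the terminal methylene.

Two barriers that lie 1.0 kcal/mol or less apart count as too close to call; all barriers here are electronic energies in the gas phase; the two barriers have the same kind of zero: the reactant at its lowest located minimum; no structure is optimised anew for either level: the geometries are those of B3LYP-D3(BJ)/def2-SVP. Each member's transition state is a chair; the boat paths are not compared here.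

At B3LYP/def2-SVP, the trifluoromethyl member has a barrier of 28.9 kcal/mol and the methoxymethyl member one of 26.6 kcal/mol; the methoxymethyl member's is the lower by 2.3 kcal/mol.

At B3LYP-D3(BJ)/def2-SVP the calculation gives 25.6 kcal/mol for the trifluoromethyl member and 26.2 kcal/mol for the methoxymethyl member; with 0.6 kcal/mol between the two, the barriers are too close to call.

Between B3LYP/def2-SVP and B3LYP-D3(BJ)/def2-SVP the two barriers move by -3.3 kcal/mol (the trifluoromethyl member) and -0.4 kcal/mol (the methoxymethyl member): the gap (the methoxymethyl member's barrier less the trifluoromethyl member's) goes from -2.3 kcal/mol to +0.6 kcal/mol and so moves by 2.9 kcal/mol.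

Taking the counted pairs of the class together, 143 pairs of 121 reactions, 2.5 kcal/mol is the median size of a barrier's move and 0.8 kcal/mol that of a gap's; eight of ten gaps move by 1.6 kcal/mol or less; the order that is called at B3LYP/def2-SVP, in 77 pairs, stands at B3LYP-D3(BJ)/def2-SVP in 55, is turned round in 3 and is too close to call in 19; the count takes in this pair too.

With a further pair of the class in view, carry the gap over from B3LYP/def2-SVP to B3LYP-D3(BJ)/def2-SVP unchanged and allow 1.6 kcal/mol, which covers eight cases of ten; against a gap's 0.8 kcal/mol, a barrier's own median move is 2.5 kcal/mol: twice as much or more; how true either level is lies outside these numbers.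

With 2.9 kcal/mol, the move of this pair's gap lies beyond the allowance of 1.6 kcal/mol; the pair's order, called at B3LYP/def2-SVP, comes too close to call at B3LYP-D3(BJ)/def2-SVP.

How often such an estimate holds was counted on some computed cases of the class; for further cases it may hold less often.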